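Two molecules stand on the left of the arrow, and the groups at their reacting atoms can be read from the drawing. The carbodiimide `C[N:5]=[C:4]=Nc1cccnc1` has its central carbon, C4, in two cumulated double bonds; of its two nitrogens, N5 carries a methyl group, and the other carries a pyridine ring, joined through a ring carbon meta to the ring nitrogen. The second molecule is formic acid, `[O:6]=[CH:1][OH:9]`, whose carbonyl oxygen is O6 and whose hydroxyl group consists of O9 and H9; the acid carbon C1 bears a hydrogen. On the right of the arrow stands a single molecule, `CN/C(=N/c1cccnc1)OC=O`. With its atoms labelled, the step is `C[N:5]=[C:4]=Nc1cccnc1.[O:6]=[CH:1][OH:9]>>C[NH:5]/[C:4](=N/c1cccnc1)[O:6][CH:1]=[O:9]`. The step drawn here, read from left to right, is an addition of a carboxylic acid to a carbodiimide over a ring of six, giving the O-acylisourea. Two bonds are new on the product side. N5-H9 forms, which places H9 on the nitrogen that bears the methyl group, and C4-O6 forms, which joins the two molecules. One bond is gone: O9-H9 breaks. Between the two drawings, N5-C4 drops to a single bond, O6-C1 drops to a single bond, and C1-O9 rises to a double bond. As drawn, O6 in the product carries a formyl group, with O9 as the carbonyl oxygen of that group. Throughout this class two molecules become one; the two reaction energies told here are taken between the separate, relaxed molecules of the two sides, as the product side's energy less the reactant side's; everything here is at B3LYP-D3(BJ)/def2-SVP in the gas phase, the geometries and harmonic frequencies too. This step's reaction energy: -20.8 kcal/mol in electronic energy, -18.0 kcal/mol with zero-point energy; the correction is +2.8 kcal/mol. Every vibration keeps some energy even at absolute zero, its zero-point energy, and the correction is the change of that energy; two molecules end as one, so free motion has turned into further vibrations, and the product side holds more zero-point energy. Across all classes, over 30,156 computed steps in which two molecules become one (none larger than 28 non-hydrogen atoms), the middle one of the corrections is +4.5 kcal/mol; four in five stay between +3.4 kcal/mol and +5.6 kcal/mol; so the rule by the count of molecules reads, for a step of no known class: its electronic reaction energy plus 4.5 kcal/mol, with 1.1 kcal/mol as the margin. That margin comes from the classes counted, most of them cycloadditions, and holds less often outside them. Taken by itself, this class has 71 counted steps with a median correction of +2.7 kcal/mol, and +2.5 kcal/mol to +3.0 kcal/mol holds four in five; this step's own correction lies inside that range. The reaction energy with zero-point energy of a further step of this class is estimated as its electronic reaction energy plus 2.7 kcal/mol, the margin being 0.3 kcal/mol, and at least four in five of the counted corrections lie that near the median; such a margin covers the correction alone and says nothing of how accurate either reaction energy is. For this step the count of molecules alone leads to -16.3 kcal/mol, the calculation to -18.0 kcal/mol: a gap of 1.7 kcal/mol, outside the count's margin of 1.1 kcal/mol. The class's rule, worked likewise: -20.8 kcal/mol plus 2.7 kcal/mol gives -18.1 kcal/mol, and that lies 0.1 kcal/mol from the computed -18.0 kcal/mol, inside the class's margin of 0.3 kcal/mol; on this step the class's rule is the closer of the two.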